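`C/[CH:3]=[N:6]\[C:2](O)=[C:9](\C)N`

The bonds to be made and rebuilt, C9-C3, C2-C9, C2-N6 and C3-N6, are read from `C/[CH:3]=[N:6]\[C:2](O)=[C:9](\C)N>>C[CH:3]1[N:6]=[C:2](O)[C:9]1(C)N`. A carbon-carbon bond forms, a carbon-nitrogen single bond becomes a double bond, a carbon-carbon double bond becomes a single bond and a carbon-nitrogen double bond becomes a single bond: this pattern the step shares with the other members of its class, steps that start from one molecule, all from a public data set, all recomputed alike. In the steps of one class the same bonds change and the same ones share an atom; the members have at most 10 non-hydrogen atoms. The reactant is one open-chain molecule whose reacting atoms lie in a row, C3, N6, C2, C9, with double bonds at C3-N6 and C2-C9 on either side of the single bond C2-N6. C3 is the carbon of an imine unit and carries a methyl group and one hydrogen. N6, the imine nitrogen, carries no hydrogen and links the unit to C2. C2 carries a hydroxyl group, and C9, at the other end of the row, carries a methyl group and an amino group. The two ends of the row, C3 and C9, are the atoms that the new bond joins, and no second molecule takes part. At the saddle point the reacting atoms form a ring of four atoms. In the product, C9-C3 closes a four-membered ring of C3, N6, C2 and C9, whose one double bond is C2-N6. C3 now bears a methyl group and a hydrogen beside its two ring bonds, C9 a methyl group and an amino group, and C2 the hydroxyl group. Counted from the minimum at the reactant end of the path: electronic energies, gas phase, geometries from B3LYP-D3(BJ)/def2-SVP throughout. Between B3LYP/def2-SVP and B3LYP-D3(BJ)/def2-SVP this step's barrier moves by -0.1 kcal/mol: from 41.9 kcal/mol to 41.8 kcal/mol. The class's own record, 289 steps computed alike: a median move of -0.3 kcal/mol, eight of ten from -0.8 kcal/mol to +0.1 kcal/mol: this step lies inside that span. The class's median move is small, -0.3 kcal/mol, so it is the allowance that counts; for a next step computed alike expect the barrier at B3LYP-D3(BJ)/def2-SVP within 0.5 kcal/mol of its barrier at B3LYP/def2-SVP plus the class's median: it held in eight of ten or more of these steps. If nothing is added, this step's barrier at B3LYP/def2-SVP is 0.1 kcal/mol off the one at B3LYP-D3(BJ)/def2-SVP; adding the median gives 41.6 kcal/mol and leaves 0.2 kcal/mol: within the allowance; on this step the median added makes the miss larger, not smaller. The 289 steps counted include this step.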